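`CO[C:1](=[CH2:6])[O:7][CH2:9][C:3]#[C:4]CC#N`

What does changing the group on C4 from cyanomethyl to cyclobutyl do to the barrier of this rearrangement?

Let us begin with the drawings. The cyanomethyl member is `CO[C:1](=[CH2:6])[O:7][CH2:9][C:3]#[C:4]CC#N>>CO[C:1]([CH2:6][C:4](CC#N)=[C:3]=[CH2:9])=[O:7]`, and the cyclobutyl member starts from `[CH2:6]=[C:1](OC)[O:7][CH2:9][C:3]#[C:4]C1CCC1`. In both, C1 carries a methoxy group and O7, and it is double-bonded to the methylene end C6. O7 leads on to the methylene C9, which stands next to the triple bond C3-C4. The varied group sits directly on C4, an atom that gains a bond. C6-C4 forms and O7-C9 breaks, and the reacting atoms form a ring of six atoms at the transition state. C1-O7 and C3-C9 rise to double bonds, C3-C4 drops from a triple to a double bond, and C6-C1 drops to a single bond.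

The forecaster reasoned that the cyanomethyl group would pull density from C4 through its methylene. It reasoned that this would make C4 a better acceptor for C6. The forecaster pictured that group as slender beside the forming bond. The forecaster expected the cyclobutyl group to donate a little density to C4. That ring would also be broad at its point of attachment and would have to turn away as C6 approaches. The forecaster concluded that the cyanomethyl member would have the lower barrier, and it guessed a figure for the gap.

What follows is electronic energy at ωB97M-V/def2-TZVP on geometries from B3LYP-D3(BJ)/def2-SVP in the gas phase, with each barrier counted from the reactant at its lowest located minimum, wherever nothing else is named. On the order of the two barriers, the blind forecast that the cyanomethyl member would have the lower barrier holds: the barrier in electronic energy above the reactant at its lowest located minimum at ωB97M-V/def2-TZVP//B3LYP-D3(BJ)/def2-SVP in the gas phase for the cyclobutyl member, 25.4 kcal/mol, is higher than that for the cyanomethyl member, 24.2 kcal/mol. The blind forecast of 2.0 kcal/mol for the gap by which the cyanomethyl member would lie below the other, both barriers taken in electronic energy above the reactant at its lowest located minimum at ωB97M-V/def2-TZVP//B3LYP-D3(BJ)/def2-SVP in the gas phase, came out 0.8 kcal/mol too large, which counts as a hit. Read from one member to the other, the barrier in electronic energy above the reactant at its lowest located minimum at ωB97M-V/def2-TZVP//B3LYP-D3(BJ)/def2-SVP in the gas phase of the cyclobutyl member lies 1.2 kcal/mol above that of the cyanomethyl member.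

Now we can look inside the two transition states. By bond order is meant the Wiberg bond order in the IAO basis, by charge the IAO charge, at B3LYP-D3(BJ)/def2-SVP. The transition state is early in both members. We start at the atom that carries the change, with the new bond C6-C4 and the atoms around it: the two members are about the same in the share of its change in bond order that C6-C4 has made, the charge on C6, the charge on C9 and the charge on C4, all at the transition state.

The next bond to ask about is O7-C9, the one that breaks. Here, the share of its change in bond order that O7-C9 has made at the transition state of the cyanomethyl member, 30%, is smaller than that at the transition state of the cyclobutyl member, 38%. Its oxygen end, O7, has a charge of its own to compare: the charge on O7 at the transition state of the cyclobutyl member, -0.42 e, is more negative than that at the transition state of the cyanomethyl member, -0.39 e. And how evenly do the two drawn bonds change in the cyanomethyl member? At the transition state of the cyanomethyl member, C6-C4 and O7-C9 are about equally far along.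

Where does the step end? The cyclobutyl member arrives at the allene `C=C=C(CC(=O)OC)C1CCC1`, and the cyanomethyl member at `C=C=C(CC#N)CC(=O)OC`; the reaction energy in electronic energy between the reactant and the product, each at its lowest located minimum at ωB97M-V/def2-TZVP//B3LYP-D3(BJ)/def2-SVP in the gas phase for the cyanomethyl member, -44.1 kcal/mol, is lower than that for the cyclobutyl member, -38.0 kcal/mol. A further pair of barriers comes from the method that supplied the geometries: the barrier in electronic energy above the reactant at its lowest located minimum at B3LYP-D3(BJ)/def2-SVP in the gas phase for the cyanomethyl member, 19.5 kcal/mol, is lower than that for the cyclobutyl member, 21.0 kcal/mol.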